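`CC[C@@:7]1(c2c(F)c(F)c(F)c(F)c2F)[CH2:4][C:1](=O)[O:5]1`

Two bonds have to break, C4-C7 and O5-C1, in the reaction as drawn: `CC[C@@:7]1(c2c(F)c(F)c(F)c(F)c2F)[CH2:4][C:1](=O)[O:5]1>>CC[C:7](c1c(F)c(F)c(F)c(F)c1F)=[O:5].O=[C:1]=[CH2:4]`.

The step drawn here, read from left to right, is a [2+2] cycloreversion of a beta-lactone to a ketene and a carbonyl compound.

What stands on the left? One molecule, a cyclic ester whose four-membered ring contains one oxygen atom and three carbon atoms.

Which atoms of it carry the labels? C1 is the carbonyl carbon of the ester, and O5 is the ester oxygen in the ring. C4 is a methylene group. C7 is the ring carbon that bears an ethyl group and a pentafluorophenyl ring, a benzene ring with a fluorine atom on each of its five free positions. The drawing gives C7 a defined configuration.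

What stands on the right? Two molecules. One is ethyl pentafluorophenyl ketone, which contains C7 and O5. The other is the parent ketene, which contains C1 and C4, with the two hydrogen atoms of C4 as its methylene end.

What becomes of the two ring bonds that survive? C7-O5 rises to a double bond, the carbonyl group of the ketone. C4-C1 rises to a double bond, the carbon-carbon bond of the ketene. No pair of atoms that stands apart on the left is bonded on the right.

And the stereocentre? In the ketone, C7 has a double bond to O5, and the drawing gives it no configuration.

In this class one molecule becomes two; both reaction energies are differences between the separate, relaxed molecules of the two sides, product side less reactant side; energies, geometries and harmonic frequencies alike come from B3LYP-D3(BJ)/def2-SVP, gas phase. This step's reaction energy is 28.8 kcal/mol in electronic energy and 23.5 kcal/mol with zero-point energy: a correction of -5.3 kcal/mol. Zero-point energy is what vibrations hold even at absolute zero; two molecules made from one have fewer vibrations together than the one had. Across all classes, over 8,144 computed steps in which one molecule becomes two (none larger than 24 non-hydrogen atoms), -3.8 kcal/mol is the median correction, and from -5.0 kcal/mol to -2.4 kcal/mol lie four in five; for any such step of a class not counted here: take 3.8 kcal/mol off its electronic reaction energy; margin 1.4 kcal/mol. Among 167 counted steps of this class the median correction is -5.1 kcal/mol; -5.8 kcal/mol to -4.6 kcal/mol holds four in five; this step lies inside that range. Knowing the class sharpens the estimate: take 5.1 kcal/mol off the electronic reaction energy of a further step to reach the one with zero-point energy, margin 0.7 kcal/mol (how far that range reaches from its median); the two margins come from how far the corrections scatter; the error of the level itself is in neither. This step by the coarser rule: 25.0 kcal/mol, against 23.5 kcal/mol from the calculation, a gap of 1.5 kcal/mol, outside that rule's margin of 1.4 kcal/mol. The class's rule, worked likewise: 28.8 kcal/mol less 5.1 kcal/mol gives 23.7 kcal/mol, 0.2 kcal/mol from the computed 23.5 kcal/mol, inside the class's margin of 0.7 kcal/mol; on this step the class's rule is the closer of the two.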